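`N#CC[Se:3]CC#N.Clc1ccc([C:4](=[O:8])[O:2][OH:5])cc1`

The case is best entered through the drawn structures. In the selenide, Se3 is bonded to two methylene carbons, and each of these carries a cyano group. In the peracid, O5 bears H5 and is joined to O2; O2 sits on the carbonyl carbon C4, whose double bond runs to O8, and C4 stands on a benzene ring with a chlorine atom at the para position. The chlorine atom, the ring and the cyano groups carry none of the bonds that change. The step as drawn is `N#CC[Se:3]CC#N.Clc1ccc([C:4](=[O:8])[O:2][OH:5])cc1>>N#CC[Se:3](CC#N)=[O:5].Clc1ccc([C:4]([OH:8])=[O:2])cc1`. The step drawn here, read from left to right, is an oxidation of a selenide to the selenoxide by a peracid.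

Read across the arrow, Se3-O5 forms and H5-O8 forms, while O5-H5 breaks and O5-O2 breaks. On the carboxyl side, O2-C4 rises to a double bond and C4-O8 drops to a single bond. H5 thus passes from O5 to O8, and O5 passes from O2 to Se3. The drawing names these bonds; it leaves open where the transition state lies on the path, how high it stands and in what order the bonds move.

Here the level is B3LYP-D3(BJ)/def2-SVP in the gas phase, energies are told in electronic energy and a barrier is measured from the complex of the two partners, save where something else is named. Charges are IAO charges and bond orders are Wiberg bond orders in the IAO basis.

With Se3 and O5 as the atoms to watch, the point at 25% of the stretch of the path in which the bonds change has an electronic energy at B3LYP-D3(BJ)/def2-SVP in the gas phase of 11.3 kcal/mol above the complex of the two partners, with 2.38 Å for Se3-O5 (bond order 0.24), 1.65 Å for H5-O8 (0.13), 1.00 Å for O5-H5 (0.72), 1.64 Å for O5-O2 (0.73).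

Where does the transition state lie? 48% of the stretch of the path in which the bonds change lies before the transition state. The four forming and breaking bonds have made 29% of their change in bond order at the transition state, on average: by that measure (under 40% early, over 60% late) it is early; where it lies on the way, in per cent of the stretch, is another measure. Which of Se3-O5 and O5-H5 has come further at that saddle point? At the transition state, Se3-O5 is further along than O5-H5. And how does H5-O8 stand against O5-O2 there? At the transition state, H5-O8 is less advanced than O5-O2.

How high does the path climb to this saddle point? The calculation gives a barrier of 13.6 kcal/mol at B3LYP-D3(BJ)/def2-SVP in the gas phase, in electronic energy, above the complex of the two partners. Beside that figure stands a barrier of 22.5 kcal/mol at ωB97M-V/def2-TZVP//B3LYP-D3(BJ)/def2-SVP in the gas phase, in electronic energy, above the complex of the two partners.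

O5-O2 joins the two oxygens of the peroxide link. With this bond in view, the point at 50% of the stretch of the path in which the bonds change has an electronic energy at B3LYP-D3(BJ)/def2-SVP in the gas phase of 13.6 kcal/mol above the complex of the two partners, with 2.16 Å for Se3-O5 (bond order 0.50), 1.59 Å for H5-O8 (0.17), 1.02 Å for O5-H5 (0.69), 1.87 Å for O5-O2 (0.47).

From the point at 50% of that stretch the energy has 54.6 kcal/mol yet to fall to the minimum at the product end of the path. The step carries a -41.0 kcal/mol reaction energy at B3LYP-D3(BJ)/def2-SVP in the gas phase, in electronic energy, between the minima at the two ends of the path.

Do the bonds change together or one after the other? Along the path O5-O2 changes before O5-H5, and along the path Se3-O5 changes before H5-O8. Along the path H5-O8 and O5-H5 change together. The path has a single stage.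

Where along the stretch does each bond pass the midpoint of its change? O5-O2 is half changed at 48% of the stretch of the path in which the bonds change, and Se3-O5 is half changed at 59% of that stretch. For the pair at H5, H5-O8 is half changed at 85% of that stretch, and O5-H5 is half changed at 86% of that stretch.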